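What happens in this step, `O(c1ccc([c:6]c1OC[CH:1]=[CH2:4])-c1c(C#N)c([nH]c([nH]1)=O)=O)C>>O=c1c(C#N)c([nH]c(=O)[nH]1)-c1[c:6]2c(OC[CH:1][CH2:4]2)c(cc1)OC`?

Let us read the drawing first. C6 is the ring carbon with the unpaired electron. One neighbour of C6 bears the cyano-substituted pyrimidinedione ring, and the other neighbour bears the oxygen of the allyl ether. That oxygen is joined through a methylene group to C1, and C1 is doubly bonded to the terminal carbon C4. The bond that has to form is C4-C6, and C4-C1 drops to a single bond. In the product the unpaired electron sits on C1. This is a six-membered ring closure by an aryl radical on an allyl group.

From these structures one would expect a very reactive aryl radical and a strongly exothermic addition, so the transition state should be early. The forecaster reasoned that the tether must bend for C6 to reach C4, and it thought this bending would add some cost to the barrier. Because the transition state should be early, the forecaster expected the forming bond to be long.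

Now look at the transition state. The optimised structure has C4-C6 at 2.33 Å at the transition state. The forecast of 2.32 Å for C4-C6 was 0.01 Å too short. For the alkene bond, the computation gives C4-C1 measuring 1.32 Å at the reactant end and C4-C1 at 1.34 Å in the transition state, then C4-C1 at 1.49 Å at the path's product end. The finished ring has a C4-C6 length of 1.51 Å at the path's end.

What remains is the energy. OrbMol v2 (a neural network potential) gave both energies and geometries. Values are gas-phase electronic energy, measured from the minimum on the reactant side. The climb to the transition state comes out as a barrier of 5.8 kcal/mol. As for the height, the blind guess of 7.5 kcal/mol for the barrier lay 1.7 kcal/mol too high. The balance of the whole step is a reaction energy of -36.2 kcal/mol, between the minima at either end. The path started from one starting conformer. The potential approximates ωB97M-V/def2-TZVPD.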